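A: The step as drawn is `C[CH2:9][C:2](C)(C)[NH:1]/[CH:8]=[CH:3]/N>>C[CH2:9][C@@H:3](N)/[CH:8]=[NH+:1]\[C-:2](C)C`. The forecaster reasoned that the ethyl group would have to travel a long way, across the four-atom chain C2, N1, C8, C3.

B: Read the drawing for me. What sits where?

A: On the left, C2 carries two methyl groups, the ethyl group through C9, and N1. N1 is joined to C8, C8 is double-bonded to C3, and C3 bears the amino group. On the right, C9 is bonded to C3, C2 keeps its two methyl groups and has a formal negative charge, and N1 has a formal positive charge. So C2-C9 breaks, C9-C3 forms, N1-C8 rises to a double bond, and C8-C3 drops to a single bond.

B: What shape of saddle point did that long trip suggest?

A: The forecaster pictured a stretched arrangement that would hold C9 weakly to both ends of the chain. It expected no tight three-centre bridge.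

B: And the cost?

A: The forecaster mistakenly argued that the carbanion at C2 would be bare, with nothing to delocalize its charge; in fact the product is an azomethine ylide, in which C2 shares that charge with C8. From its mistaken premise the forecaster reasoned that such a centre beside a positive nitrogen would make a very costly product, and it judged that the neutral conjugated reactant would have only an ordinary single bond to give up.

B: Where does that put the transition state along the path?

A: The forecaster expected a strongly uphill step, and it concluded that the saddle point should be late, with the charge separation largely developed. It also expected both bonds to be long there, with the forming bond a little shorter than the breaking one. The forecaster reasoned that the costly product should dictate the barrier.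

B: Now the calculation. What is counted, and from where?

A: Barriers are counted from the minimum at the reactant end of the path; unless something else is named they are given in electronic energy, in the gas phase, at ωB97M-V/def2-TZVP//B3LYP-D3(BJ)/def2-SVP.

B: How far apart do the two ends of the path lie?

A: The calculation finds a reaction energy in electronic energy between the minima at the two ends of the path at ωB97M-V/def2-TZVP//B3LYP-D3(BJ)/def2-SVP in the gas phase that comes to 35.2 kcal/mol.

B: And the saddle point itself, how high?

A: For the climb, on the geometries optimised at B3LYP-D3(BJ)/def2-SVP, the saddle point's and those of the minima on both sides, the barrier in electronic energy above the minimum at the reactant end of the path in the gas phase comes to 66.6 kcal/mol at B3LYP-D3(BJ)/def2-SVP, 72.6 kcal/mol at M06-2X/def2-TZVP and 73.9 kcal/mol at ωB97M-V/def2-TZVP. The blind forecast of 75.0 kcal/mol for the barrier in electronic energy above the minimum at the reactant end of the path at ωB97M-V/def2-TZVP//B3LYP-D3(BJ)/def2-SVP in the gas phase came out 1.1 kcal/mol too high, which counts as a hit.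

B: Take the breaking bond next. How far has C2-C9 stretched?

A: The path opens with C2-C9 measuring 1.55 Å at the reactant end of the path, and the saddle point shows C2-C9 measuring 2.44 Å at the transition state. The forecast of 2.25 Å for C2-C9 came out 0.19 Å too short.

B: And the new bond, C9-C3?

A: The path ends with C9-C3 measuring 1.56 Å at the product end of the path, and the saddle point shows C9-C3 measuring 2.24 Å at the transition state. The forecast of 2.20 Å for C9-C3 came out 0.04 Å too short, which counts as a hit.

B: What do the three carbons at the moving ends carry?

A: The bond orders are of Wiberg's kind, in the IAO basis and the charges are IAO charges, at B3LYP-D3(BJ)/def2-SVP. Side by side, the calculation sets C2 with a charge of 0.15 e at the reactant end of the path against C2 with a charge of 0.06 e at the transition state. The migrating carbon shows C9 with a charge of -0.24 e at the reactant end of the path and C9 with a charge of -0.36 e at the transition state. The receiving carbon shows C3 with a charge of -0.12 e at the reactant end of the path and C3 with a charge of -0.02 e at the transition state.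

B: And how far have the bonds themselves come?

A: The optimised saddle point has C9-C3 with a bond order of 0.41 and C2-C9 with a bond order of 0.36. Along the chain stand C2-N1 with a bond order of 1.26 and C8-C3 with a bond order of 1.38. C9-C3 stands at 42% of its change in bond order, and C2-C9 stands at 64% of its change in bond order. On average the two forming and breaking bonds stand at 53% of their change in bond order, with a synchronicity of 0.79 at the transition state.

B: So where along the path does the saddle point stand?

A: The blind forecast that the transition state would be late does not hold: the saddle point is central.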